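In `C[C:3](C)(c1ccc([N+](=O)[O-])cc1)[c:4]1[n:8][o:2][c:1](=O)[o:7]1` the ring carbon C4 carries C3 as its one substituent, and C3 bears two methyl groups and a phenyl ring with a nitro group para to C3. The reaction as drawn is `C[C:3](C)(c1ccc([N+](=O)[O-])cc1)[c:4]1[n:8][o:2][c:1](=O)[o:7]1>>C[C:3](C)(c1ccc([N+](=O)[O-])cc1)[N:8]=[C:4]=[O:7].O=[C:1]=[O:2]`. As drawn, from left to right, this step is a loss of carbon dioxide from a dioxazolone to an isocyanate (the Lossen type). The five-membered ring of the reactant runs through C4, N8, O2, C1 and O7 and closes back on C4. Its members are two carbons, two oxygens and one nitrogen. C1 stands between the ring oxygens O2 and O7 and carries a third oxygen outside the ring as a carbonyl group. N8 is bonded only to the ring atoms C4 and O2 and has no substituent of its own. C3 carries no hydrogen. The product side consists of two separate molecules. The isocyanate `C[C:3](C)(c1ccc([N+](=O)[O-])cc1)[N:8]=[C:4]=[O:7]` contains the chain C3, N8, C4, O7, with the two methyl groups and the nitrophenyl ring on C3. The second molecule, `O=[C:1]=[O:2]`, is carbon dioxide, built from C1, O2 and the carbonyl oxygen. Of the five ring atoms, C4, N8 and O7 end up in the isocyanate, and C1 and O2 end up in carbon dioxide. One new bond appears, C3-N8, as C3 passes from C4 to N8. Three bonds break: C3-C4, N8-O2 and C1-O7. C4-O7 rises to a double bond, and O2-C1 rises to a double bond. Both levels are run on one set of geometries, from B3LYP-D3(BJ)/def2-SVP; all energies are electronic energies in the gas phase; by reaction energy is meant the difference between the separate, relaxed molecules of the two sides. This step's reaction energy reads -42.5 kcal/mol at B3LYP-D3(BJ)/def2-SVP and -39.4 kcal/mol at ωB97M-V/def2-TZVP: the reaction energy shifts by +3.1 kcal/mol. Over 256 counted steps of this class, the median shift is +3.1 kcal/mol and eight of ten fall between +2.8 kcal/mol and +3.5 kcal/mol; this step, one of those counted, lies inside that span. On a further step of the class, the estimate of the reaction energy at ωB97M-V/def2-TZVP is the value at B3LYP-D3(BJ)/def2-SVP plus 3.1 kcal/mol, with a margin of 0.4 kcal/mol, that span's farthest reach from its median; the margin tells how well the one level can stand in for the other in this class, not how accurate either is. On this step -42.5 kcal/mol plus 3.1 kcal/mol gives -39.4 kcal/mol, which is the value computed at ωB97M-V/def2-TZVP to the tenth.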